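What the forecaster could see were the drawn structures, the list of bonds that change, and the method and medium to be used; what it could not see was any number of the calculation. The reaction is `C[CH:5]=O.[H]/N=[C:4](/N)[C:6](=O)O>>[H]/N=[C:4](/N)[C:5](C)=O.O=[CH:6]O`. The reactants are `C[CH:5]=O` and `[H]/N=[C:4](/N)[C:6](=O)O`, the products `[H]/N=[C:4](/N)[C:5](C)=O` and `O=[CH:6]O`. In the reactants H5 sits on the carbonyl carbon C5, and C4, the carbon that bears the two nitrogen atoms, is bonded to the carboxyl carbon C6. In the products C4 is bonded to C5, and the former H5 sits on C6. Two bonds form, H5-C6 and C5-C4. Two bonds break, C5-H5 and C6-C4. At the saddle point the reacting atoms form a ring of four atoms.

The forecaster reasoned that a carbon-hydrogen and a carbon-carbon bond are exchanged for a pair of the same kinds. It reasoned that this would leave almost no driving force, and that the transition state should therefore be central. On the barrier, the forecaster argued that two strong single bonds would have to be stretched within a four-membered arrangement that should offer little compensating overlap. It expected some relief from the unsaturated carbons and their heteroatoms, which could take up partial radical or ionic character. The forecaster thought that the aldehyde hydrogen would be comparatively weakly bound. Even with these allowances it expected the barrier to be very high. For the bridging hydrogen, the forecaster assumed that C5 would release H5 easily, but that C6-C4 should have to loosen considerably before C6 could accept it. It therefore expected H5 to lie somewhat nearer to C5 than to C6.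

Bond orders (Wiberg, IAO basis) and IAO charges are ours, at B3LYP-D3(BJ)/def2-SVP on the geometries of the RGD1 data set. The saddle point and the energies are that set's own: electronic energies at B3LYP-D3/TZVP in the gas phase, each side as the set optimised it, each molecule on its own. The set assigned the saddle point to this reaction with a trained classifier, and it reports no path followed from it at a DFT level.

The geometry of the four-membered ring comes first, beginning with the hydrogen. The optimised saddle point has C5-H5 at 1.48 Å at the transition state. For this breaking bond, the forecast of 1.35 Å for C5-H5 is 0.13 Å shorter than the calculated value and counts as a hit. On the other side of the hydrogen the same structure has H5-C6 at 1.21 Å. The forecast of 1.50 Å for H5-C6 is 0.29 Å longer than the calculated value. The expectation that H5 would lie nearer to C5 does not hold: it lies nearer to C6. The two carbon-carbon contacts of the ring complete the geometry: the structure shows C5-C4 at 2.19 Å and C6-C4 at 1.93 Å.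

Bond orders describe the same structure in another measure. Among the forming bonds, the bond order of H5-C6 at the transition state, 0.58, is larger than that of C5-C4, 0.24. Among the breaking bonds, the bond order of C5-H5 at the transition state, 0.27, is smaller than that of C6-C4, 0.47. Expressed as shares of each bond's change, C5-H5 stands at 70% of its change in bond order at the transition state, and H5-C6 stands at 65% of its change in bond order. For the carbon-carbon pair, C6-C4 stands at 49% of its change in bond order, and C5-C4 stands at 26% of its change in bond order. Two direct comparisons can be stated: C6-C4 is further along than C5-C4 at the transition state, and at the transition state, C5-H5 is further along than C6-C4. Over the whole ring, on average the four forming and breaking bonds stand at 53% of their change in bond order at the transition state. As to where the saddle point lies between the two sides, the blind forecast that the transition state would be central holds: the transition state is central.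

The energies remain. Between reactants and products the data set has a -1.3 kcal/mol reaction energy. The back reaction faces a reverse barrier of 77.3 kcal/mol above the separate products. In the forward direction the calculation finds a barrier above the separate reactants that comes to 76.0 kcal/mol. Against this number, the blind forecast of 85.0 kcal/mol for the barrier lies 9.0 kcal/mol over the calculated value.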